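`COC(=O)C[N+:4](=[CH2:1])[O-:7].C/[CH:9]=[CH:6]\OC(F)(F)F`

C1-C6 and O7-C9 are the two bonds to be made in `COC(=O)C[N+:4](=[CH2:1])[O-:7].C/[CH:9]=[CH:6]\OC(F)(F)F>>COC(=O)C[N:4]1[CH2:1][C@@H:6](OC(F)(F)F)[C@@H:9](C)[O:7]1`, and nothing is drawn as broken outright. As drawn, from left to right, this step is a 1,3-dipolar cycloaddition of a nitrone to an alkene. Take nothing on trust and read the drawing atom by atom. In `COC(=O)C[N+:4](=[CH2:1])[O-:7]`, C1 is a methylene end with a double bond to N4. N4 bears a formal plus charge, O7 bears a formal minus charge, and N4 also carries a methylene group that holds the methyl ester group. In `C/[CH:9]=[CH:6]\OC(F)(F)F`, the double bond joins C6 and C9; C6 bears the trifluoromethoxy group and C9 the methyl group. Each new bond joins one end of the nitrone to one end of the alkene: C1 goes to C6, and O7 goes to C9. In the drawn product `COC(=O)C[N:4]1[CH2:1][C@@H:6](OC(F)(F)F)[C@@H:9](C)[O:7]1`, C1-N4 drops to a single bond and C6-C9 drops to a single bond. N4 and O7 bear no formal charge there. The product as drawn holds a new ring of five atoms, read round as N4, C1, C6, C9 and O7. The ester group and the trifluoromethoxy group are carried through unchanged in the drawing. In the calculation the transition state is endo, with the methyl group as the reference group, and its reacting atoms form a ring of five.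

From what is an energy counted, and at what level? The level is B3LYP-D3(BJ)/def2-SVP in the gas phase, the energies are given in electronic energy and a barrier is counted from the complex of the two partners, unless something else is named. What does bond order mean for C1-C6 and O7-C9? By bond order is meant the Wiberg bond order in the IAO basis, by charge the IAO charge.

Where does the transition state lie? The transition state is reached at 48% of the stretch of the path in which the bonds change. What do C1-C6 and O7-C9 measure at that place? Once 48% of the stretch of the path in which the bonds change lies behind, the electronic energy at B3LYP-D3(BJ)/def2-SVP in the gas phase has come to 16.2 kcal/mol above the complex of the two partners; C1-C6 measures 2.17 Å (bond order 0.39), O7-C9 measures 2.12 Å (0.34). How far have the bond changes come there, judged across all of them? Judged by how far the bond changes have come at the transition state, 38% on average (under 40% early, over 60% late), the transition state is early; the per cent of the stretch says where it lies on the way, which is another measure. And how high is the climb? The calculation puts it at a barrier of 16.2 kcal/mol at B3LYP-D3(BJ)/def2-SVP in the gas phase, in electronic energy, above the complex of the two partners. Beside it stands a barrier of 20.9 kcal/mol at ωB97M-V/def2-TZVP//B3LYP-D3(BJ)/def2-SVP in the gas phase, in electronic energy, above the complex of the two partners.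

The path has a single stage. What do C1-C6 and O7-C9 measure towards the far side of the stretch? Once 97% of the stretch of the path in which the bonds change lies behind, the electronic energy at B3LYP-D3(BJ)/def2-SVP in the gas phase has come to 15.9 kcal/mol below the complex of the two partners; C1-C6 measures 1.61 Å (bond order 0.94), O7-C9 measures 1.59 Å (0.85). From the point at 97% of that stretch the energy has 8.2 kcal/mol yet to fall to the minimum at the product end of the path. The step shows a reaction energy of -24.1 kcal/mol at B3LYP-D3(BJ)/def2-SVP in the gas phase, in electronic energy, between the minima at the two ends of the path.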